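Here is the step, `C/[CH:5]=[N:9]\O.[H]/N=[CH:3]\[NH2:4]>>[H]/N=[CH:3]\[CH:5](C)[N:9](O)[NH2:4]`, and you begin with what sits at its reacting atoms: on the oxime of acetaldehyde, C5 carries a methyl group and one hydrogen and is double-bonded to N9, which carries a hydroxyl group. And on the other molecule, formamidine? There C3 carries one hydrogen, an imine nitrogen with its own hydrogen, and N4, the nitrogen of an amino group. A class here gathers steps in which the same bonds change; in this step a carbon-carbon bond forms, a nitrogen-nitrogen bond forms, a carbon-nitrogen bond breaks and a carbon-nitrogen double bond becomes a single bond; its fellow members are steps that start from two molecules, from a public data set, recomputed here. Of a structure only the changing bonds, and which of them have an atom in common, decide on membership; 10 non-hydrogen atoms is the largest member's size. Now read across the arrow. Which atoms find new partners? C5-C3 forms between the two carbons, and N9-N4 forms between the two nitrogens. What must give way? N4-C3 breaks, which takes the amino group off C3, and C5-N9 drops to a single bond. Where do these four atoms meet? At the saddle point, where C3, N4, N9 and C5 form a ring of four atoms. What does the product hold that is new? C5 now bears C3 as well as its methyl group and hydrogen, and N9 bears the amino group of N4 as well as its hydroxyl group. The geometries come from B3LYP-D3(BJ)/def2-SVP; the barriers, electronic energies in the gas phase, count from the separated molecules. From B3LYP-D3(BJ)/def2-SVP to ωB97M-V/def2-TZVP this step's barrier goes from 80.3 kcal/mol to 85.7 kcal/mol: by +5.4 kcal/mol. Its class, 44 steps computed alike, has a median of +6.7 kcal/mol for that change, with eight of ten from +4.8 kcal/mol to +9.7 kcal/mol: this step lies inside that span. Take the barrier at B3LYP-D3(BJ)/def2-SVP of a next step computed alike and add the median of its class; the barrier at ωB97M-V/def2-TZVP should lie within 3.0 kcal/mol of that: eight of ten or more of the counted steps lay inside. This step's own barriers, 80.3 kcal/mol at B3LYP-D3(BJ)/def2-SVP and 85.7 kcal/mol at ωB97M-V/def2-TZVP, differ by 5.4 kcal/mol; adding the median gives 87.0 kcal/mol and leaves 1.3 kcal/mol: within the allowance. This step is one of the 44 steps counted.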